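The drawn structures of `O=C(C(F)(F)F)[C:4]#[N+:2][S-:7].C/[N:3]=[CH:6]/CC(F)(F)F>>C[N:3]1[S:7][N:2]=[C:4](C(=O)C(F)(F)F)[C@@H:6]1CC(F)(F)F` place a trifluoroacetyl group on C4, which is joined by a triple bond to N2, and N2 carries the formal positive charge. S7, with the formal negative charge, stands at the end of that chain. On the other molecule, N3 bears a methyl group, and C6 bears one hydrogen and a methylene group capped by a trifluoromethyl group. Partner A is `O=C([C:4]#[N+:2][S-:7])C(F)(F)F`, which bears N2, C4 and S7, and partner B is `C/[N:3]=[CH:6]/CC(F)(F)F`, which bears N3 and C6. The step drawn here, read from left to right, is a 1,3-dipolar cycloaddition of a nitrile sulfide to an imine. This way round is computed here as a rival to the other one; whether partners of these two kinds take it in an experiment is not said here.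

Two bonds form, C4-C6 and S7-N3. The triple bond C4-N2 drops to a double bond, and C6-N3 drops to a single bond. The product is drawn with a five-membered ring. Several matters remain open in these drawings. How long are the new contacts at the saddle point? What has happened to the two multiple bonds there? Which partner gives electrons, and what does it cost to bend each one into shape?

The optimised saddle point has C4-C6 at 2.09 Å and S7-N3 at 2.68 Å at the transition state. The reference for these two lengths is C4-C6 measuring 1.53 Å at the product end of the path and S7-N3 measuring 1.75 Å. To follow the bonding as well as the geometry, by bond order is meant the Wiberg bond order in the IAO basis, by charge the IAO charge, at B3LYP-D3(BJ)/def2-SVP. For the new bonds, the bond order of C4-C6 at the transition state, 0.35, is larger than that of S7-N3, 0.25. Measured against the whole path, C4-C6 stands at 36% of its change in bond order at the transition state, and S7-N3 stands at 25% of its change in bond order. The two multiple bonds of the partners appear with a C4-N2 bond order of 1.98 and a C6-N3 bond order of 1.61. Placing the saddle point on the path, this is an early transition state, and the path runs in one stage.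

Now the direction of electron flow. Among the frontier orbitals, the gap from the HOMO of partner B to the LUMO of partner A at B3LYP-D3(BJ)/def2-SVP, 3.6 eV, is smaller than the gap from the HOMO of partner A to the LUMO of partner B at B3LYP-D3(BJ)/def2-SVP, 6.6 eV. The charge count on the two molecules comes to a net charge of 0.00 e on partner A at the transition state and a net charge of 0.00 e on partner B at the transition state.

The question of cost brings in energies. Here, barriers are counted from the complex of the two partners; unless something else is named they are given in free energy (low modes after Grimme, 1 atm), in the gas phase, at ωB97M-V/def2-TZVP//B3LYP-D3(BJ)/def2-SVP. For the bending of the two molecules, the electronic distortion energy of partner A at B3LYP-D3(BJ)/def2-SVP in the gas phase, 18.2 kcal/mol, is larger than that of partner B, 7.9 kcal/mol. Set against this cost, the calculation gives an electronic interaction energy of -18.9 kcal/mol between the two distorted partners at the transition state at B3LYP-D3(BJ)/def2-SVP in the gas phase.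

How high, then, is the step? The computed saddle point stands at a 21.7 kcal/mol barrier in free energy (low modes after Grimme, 1 atm) above the complex of the two partners at ωB97M-V/def2-TZVP//B3LYP-D3(BJ)/def2-SVP in the gas phase. Where does the step end? The five-membered ring is reached with a -31.8 kcal/mol reaction energy in free energy (low modes after Grimme, 1 atm) between the minima at the two ends of the path at ωB97M-V/def2-TZVP//B3LYP-D3(BJ)/def2-SVP in the gas phase.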